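The question is how high the barrier of the step below stands at each of three levels of theory, and what each change of level does to it.

In `C[Si](C)(C)[N:2]=[N+:5]=[N-:7]` a trimethylsilyl group sits on N2, at one end of the chain N2, N5, N7; N5 bears the formal positive charge and N7 the formal negative charge. In `Fc1cc(F)cc([C:4]#[CH:8])c1` a difluorophenyl ring sits on C4, and C8, the other end of the triple bond, carries a hydrogen. The reaction as drawn is `C[Si](C)(C)[N:2]=[N+:5]=[N-:7].Fc1cc(F)cc([C:4]#[CH:8])c1>>C[Si](C)(C)[n:2]1[n:5][n:7][cH:8][c:4]1-c1cc(F)cc(F)c1`. As drawn, from left to right, this step is a 1,3-dipolar cycloaddition of an azide to an alkyne.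

Reading the drawing, N2-C4 is a new bond and N7-C8 is a new bond, so the product holds a ring of N2, N5, N7, C8 and C4, with the silyl group on N2 next to the aryl ring on C4. At the saddle point the reacting atoms form a ring of five atoms. The saddle point and the minima on both sides were optimised at B3LYP-D3(BJ)/def2-SVP; B3LYP/def2-SVP and ωB97X-D/def2-SVP are single points on those structures.

What does each of these two single-point levels do to the barrier, starting from the level of the optimisation? And what height does each level give?

What follows is electronic energy at B3LYP-D3(BJ)/def2-SVP in the gas phase, with each barrier counted from the separated molecules, wherever nothing else is named. For the single points, in the order just named, from B3LYP-D3(BJ)/def2-SVP to B3LYP/def2-SVP//B3LYP-D3(BJ)/def2-SVP the barrier, counted from the separated molecules, rises by 10.5 kcal/mol; both barriers are in electronic energy in the gas phase. Next, from B3LYP-D3(BJ)/def2-SVP to ωB97X-D/def2-SVP//B3LYP-D3(BJ)/def2-SVP the barrier, counted from the separated molecules, rises by 3.9 kcal/mol; both barriers are in electronic energy in the gas phase.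

With the shifts stated, the heights themselves remain. Level after level on the same structures (the saddle point and the minima on both sides, from B3LYP-D3(BJ)/def2-SVP), the barrier in electronic energy above the separated molecules in the gas phase reads 14.0 kcal/mol at B3LYP-D3(BJ)/def2-SVP, 24.5 kcal/mol at B3LYP/def2-SVP and 17.9 kcal/mol at ωB97X-D/def2-SVP.

The same three levels also describe the whole step, from the separate reactants to the product, in which N2-C4 and N7-C8 stand as drawn. How far apart do the two sides lie? The calculation returns a -66.1 kcal/mol reaction energy between the separate, relaxed molecules of the two sides, in electronic energy at B3LYP-D3(BJ)/def2-SVP in the gas phase. Beside that value stands a -56.1 kcal/mol reaction energy between the separate, relaxed molecules of the two sides, in electronic energy at B3LYP/def2-SVP//B3LYP-D3(BJ)/def2-SVP in the gas phase. The series closes with a -72.8 kcal/mol reaction energy between the separate, relaxed molecules of the two sides, in electronic energy at ωB97X-D/def2-SVP//B3LYP-D3(BJ)/def2-SVP in the gas phase. Outside that comparison, ωB97M-V/def2-TZVP, which benchmarks usually find more accurate, gives this step a barrier of 20.3 kcal/mol and a reaction energy of -66.2 kcal/mol on the same geometries.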